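`NO[C:1]1([NH2:9])C[CH2:3]1.[NH:6]=[CH2:7]`

Note to self, start with the ring of six reacting atoms at the saddle point, C1, C3, C7, N6, H9 and N9, in the reaction as drawn: `NO[C:1]1([NH2:9])C[CH2:3]1.[NH:6]=[CH2:7]>>[H]/[N:9]=[C:1](\C[CH2:3][CH2:7][NH2:6])ON`. What changes in this step is this: a carbon-carbon bond forms, a hydrogen-nitrogen bond forms, a carbon-carbon bond breaks, a hydrogen-nitrogen bond breaks, a carbon-nitrogen single bond becomes a double bond and a carbon-nitrogen double bond becomes a single bond; the class of this step holds steps that start from two molecules, taken from a public data set and computed anew, that share one pattern of such changes with it. The class takes in which changing bonds share an atom and leaves out all else in a structure; in size the members go up to 10 non-hydrogen atoms.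

Now the molecules, one at a time. The first, `NO[C:1]1([NH2:9])C[CH2:3]1`, is a cyclopropane: C1, C3 and an unlabelled methylene carbon make up the three-membered ring, and C3 is a methylene carbon as well. Outside the ring, C1 carries two groups: an aminooxy group, bound through its oxygen, and the amino group of N9, with H9 as one of the two hydrogens on N9. The second molecule, `[NH:6]=[CH2:7]`, is methanimine: C7 is its methylene end, and N6 is its nitrogen, double-bonded to C7 and carrying one hydrogen.

Then the bonds. C3-C1 breaks, which opens the three-membered ring, and C7-C3 forms, tying the methylene end of methanimine to C3. N9-H9 breaks and N6-H9 forms, handing H9 from one nitrogen to the other. C1-N9 rises to a double bond, and C7-N6 drops to a single bond. The product, `[H]/[N:9]=[C:1](\C[CH2:3][CH2:7][NH2:6])ON`, has an open carbon chain running from C1 through C3 to C7 and ending in an amino group at N6; C1 now bears a double bond to N9, which has one hydrogen left.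

B3LYP-D3(BJ)/def2-SVP for energies, geometries and harmonic frequencies alike, ideal gases at 298.15 K and 1 atm each; in this class two molecules meet at the saddle point, and barriers count from the separated molecules. From electronic to Gibbs free energy a barrier adds three changes: zero-point energy, thermal enthalpy, and entropy times minus the temperature. This step's barrier: 30.8 kcal/mol in electronic energy, 41.3 kcal/mol in free energy; the correction is +10.5 kcal/mol. At the saddle point the two partners travel and tumble as one body; the free motion that is lost shows in the entropy term, +12.0 kcal/mol by itself. 91 of this class's steps give a median correction of +10.5 kcal/mol; their middle four fifths span +8.4 kcal/mol to +11.7 kcal/mol; the step told here lies inside that range. To estimate a further step of this class, add 10.5 kcal/mol to its electronic barrier and expect to be within 2.1 kcal/mol, as for at least four in five counted steps. Here: 30.8 kcal/mol plus 10.5 kcal/mol makes 41.3 kcal/mol, against 41.3 kcal/mol computed: 0.0 kcal/mol apart, inside the margin. With the geometries unchanged, a better level, ωB97M-V/def2-TZVP, gives this step an electronic barrier of 42.2 kcal/mol.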